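Start at the reactant end of the path, with two separate molecules and neither new bond in place. The reaction as drawn is `O=C(C(F)(F)F)[C:9]#[N+:8][S-:1].C[C:7](C)=[N:2]CC#N>>C[C:7]1(C)[C:9](C(=O)C(F)(F)F)=[N:8][S:1][N:2]1CC#N`. As drawn, from left to right, this step is a 1,3-dipolar cycloaddition of a nitrile sulfide to an imine. This way round is computed here as a rival to the other one; whether partners of these two kinds take it in an experiment is not said here.

Trust nothing yet; read the atoms one by one. In `O=C(C(F)(F)F)[C:9]#[N+:8][S-:1]` a chain runs from S1 through N8 to C9. S1 bears a formal negative charge and N8 a formal positive charge. N8 and C9 share a triple bond. C9 also holds a carbonyl carbon, and that carbon holds a trifluoromethyl group. In `C[C:7](C)=[N:2]CC#N` C7 carries two methyl groups and a double bond to N2. N2 carries a methylene carbon, and that carbon holds a cyano group. The ends of the chain, S1 and C9, are the atoms that take up N2 and C7.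

Now the right side. The structure `C[C:7]1(C)[C:9](C(=O)C(F)(F)F)=[N:8][S:1][N:2]1CC#N` holds a five-membered ring. Its members are C7, C9, N8, S1 and N2, and both formal charges are gone. The drawing asks for two new bonds: C9-C7 forms and S1-N2 forms. C7-N2 drops to a single bond. C9-N8 is drawn triple on the left and double on the right. On the right C7 holds four single bonds: two to methyl groups, one to C9 and one to N2.

Heights and distances lie beyond a drawing, and the calculation has to supply them. Barriers are counted from the complex of the two partners; unless something else is named they are given in electronic energy, in the gas phase, at B3LYP-D3(BJ)/def2-SVP. Bond orders are Wiberg bond orders in the IAO basis.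

Where does the transition state lie? The transition state lies at 39% of the stretch of the path in which the bonds change. Where do C9, C7, S1 and N2 stand at that point? At 39% of the stretch of the path in which the bonds change the electronic energy at B3LYP-D3(BJ)/def2-SVP in the gas phase is 20.0 kcal/mol above the complex of the two partners, with C9-C7 at 2.12 Å (bond order 0.36), S1-N2 at 2.54 Å (0.29). How high is the barrier? The computed path has a 20.0 kcal/mol barrier in electronic energy above the complex of the two partners at B3LYP-D3(BJ)/def2-SVP in the gas phase. Right beside it stands a 21.7 kcal/mol barrier in electronic energy above the complex of the two partners at ωB97M-V/def2-TZVP//B3LYP-D3(BJ)/def2-SVP in the gas phase. How much of the change in bond order has been made there? The two forming bonds have made 34% of their change in bond order at the transition state, on average: by that measure (under 40% early, over 60% late) it is early; where it lies on the way, in per cent of the stretch, is another measure. Along the path the bonds change in one stage.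

Now C9-C7 and S1-N2 again, on the other side of the barrier: how do they stand? At 96% of the stretch of the path in which the bonds change the electronic energy at B3LYP-D3(BJ)/def2-SVP in the gas phase is 10.5 kcal/mol below the complex of the two partners, with C9-C7 at 1.57 Å (bond order 0.93), S1-N2 at 2.00 Å (0.83). Careful: the point at 96% of that stretch is not the path's end: its energy stands 9.7 kcal/mol above the minimum at the product end of the path. The calculation gives a reaction energy of -20.2 kcal/mol in electronic energy between the minima at the two ends of the path at B3LYP-D3(BJ)/def2-SVP in the gas phase. With the geometries unchanged, a better level, ωB97M-V/def2-TZVP, gives this step a reaction energy of -34.2 kcal/mol.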